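`Fc1cc(F)cc([C:9]2=[CH:5][C@@H:7]3O[C@H:3]2[CH:1]=[CH:8]3)c1>>Fc1cc(F)cc([C:9]#[CH:5])c1.o1[cH:7][cH:8][cH:1][cH:3]1`

`O=[N+]([O-])[C:9]1=[CH:5][C@H:7]2O[C@@H:3]1[CH:1]=[CH:8]2>>O=[N+]([O-])[C:9]#[CH:5].o1[cH:7][cH:8][cH:1][cH:3]1`

The two reactions shown share their class: either one, taken from left to right as drawn, is a retro-Diels-Alder loss of an alkyne from a 7-oxanorbornadiene to a furan.

Single change between the two structures: the group on C9, which is 3,5-difluorophenyl in the 3,5-difluorophenyl member and nitro in the nitro member. All the rest goes for both members.

Left-hand side: one bicyclic molecule, a six-membered carbon ring with an oxygen bridge across it. The bridge oxygen joins C3 and C7, and the ring has its double bonds at C9-C5 and C8-C1. Right-hand side: two separate molecules, furan and a terminal alkyne. The furan ring is made of C3, C1, C8, C7 and the oxygen; the alkyne is C9 and C5.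

Bonds gone: C7-C5 and C3-C9 break, which splits the left-hand molecule in two. No pair of unbonded atoms becomes bonded. What the right-hand side has instead is new multiple bonds: C9-C5 rises to a triple bond, C7-C8 and C1-C3 each rise to a double bond, and C8-C1 drops to a single bond.

The group sits directly on C9 on both sides, an atom whose bonds change. On the left C9 holds C3-C9 and C9-C5; on the right it holds C9-C5 alone. C5, next to it, carries hydrogen, and the furan carries no group. In the nitro member the nitrogen is bound to C9. In the 3,5-difluorophenyl member a ring carbon is bound to C9, with the two fluorines further off on that ring.

The structures of reactants and products were optimised once, at B3LYP-D3(BJ)/def2-SVP, and both levels use them; a difference of 1.0 kcal/mol or less is too close to call; above that, the lower reaction energy is the more negative or less positive one; both reaction energies are defined alike: the difference between the separate, relaxed molecules of the two sides, with the left-hand side subtracted; what is compared throughout is the electronic reaction energy in the gas phase.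

For the reaction energy at M06-2X/def2-TZVP the calculation returns 10.4 kcal/mol for the 3,5-difluorophenyl member and 27.7 kcal/mol for the nitro member; the difference comes to 17.3 kcal/mol, and the lower value belongs to the 3,5-difluorophenyl member.

At ωB97M-V/def2-TZVP the 3,5-difluorophenyl member shows a reaction energy of 14.9 kcal/mol, the nitro member one of 31.7 kcal/mol: the 3,5-difluorophenyl member is lower in reaction energy by 16.8 kcal/mol.

On paper, the nitro member's reaction forwards and the 3,5-difluorophenyl member's backwards add up to an exchange, whose energy is the nitro member's reaction energy less the 3,5-difluorophenyl member's.

The step from M06-2X/def2-TZVP to ωB97M-V/def2-TZVP changes the reaction energy of the 3,5-difluorophenyl member by +4.5 kcal/mol and that of the nitro member by +4.0 kcal/mol; with its sign, the difference is +17.3 kcal/mol before and +16.8 kcal/mol after the change, 0.5 kcal/mol apart.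

In this class, where 202 pairs of 157 reactions are counted, this change of level shifts a reaction energy by 4.5 kcal/mol and the difference within a pair by 0.2 kcal/mol, median sizes; in eight pairs out of ten the difference changes by at most 0.8 kcal/mol; a lower member is named at M06-2X/def2-TZVP in 100 pairs; at ωB97M-V/def2-TZVP that member stays lower in 95, gives way in none, and the call is too close in 5; this pair was itself counted for the class.

If a further pair from the class is to be judged, estimate the difference at ωB97M-V/def2-TZVP by the one at M06-2X/def2-TZVP; eight times out of ten the two lie within 0.8 kcal/mol; the ranking is kept in 95 of 100 ranked pairs; single reaction energies are shifted at least twice as much, 4.5 kcal/mol against 0.2 kcal/mol in the median; the accuracy of either level is not what these counts test.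

In this pair the difference changes by 0.5 kcal/mol, within the rule's 0.8 kcal/mol; the 3,5-difluorophenyl member stays the lower member, at M06-2X/def2-TZVP and at ωB97M-V/def2-TZVP.

How often such an estimate holds was counted on some computed cases of the class; for further cases it may hold less often.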